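How high is the barrier for swinging one ring past the other in this molecule? Here is the drawing, with start and end alike: `n1(CC(=O)Nc2ccc(-c3ccccc3)cn2)n[n:4][c:8]([c:1]1-[c:6]1cccc[cH:7]1)-[c:5]1[c:9](cnc[cH:10]1)[CH3:2]`

No bond forms or breaks: this is a rotation about the bond between two aromatic rings, through the plane.

The bond in question, C5-C8, joins a pyridine ring to a triazole ring, and the pyridine nitrogen sits opposite C5, on the axis itself. The triazole carries an arm on the ring nitrogen beside C1: a methylene group, then an amide, then a second pyridine ring with a phenyl ring on it. That arm lies away from the axis, and I will leave it out of these notes.

Structures and energies were taken from a neural network potential, OrbMol v2.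

Around C5-C8, C9 bears a methyl group, C10 bears a hydrogen, C1 bears an aryl ring and N4 is bare. H2 is one of the methyl hydrogens, C6 is the phenyl carbon attached to C1, and C7 is its neighbour in that ring.

The drawing leaves a few things open. Which atoms face each other when the rings line up? How far apart do the ring planes start? How near does the methyl group get to N4, and how near does H10 get to the phenyl ring? Does that phenyl ring stay still during the swing? Does the angle at C8 open up?

In the flat form C9 lines up with N4, and C10 with C1. The angle between the two ring planes is about 45° at the start, 4° in the transition state and about 45° at the end. At the saddle point the dihedral angle C9-C5-C8-C1 comes to 175°. At the start the angle C5-C8-C1 is 128°, at the saddle point 130°, at the end 129°. Where C9 passes N4, the nearest approach is H2···N4 at 2.58 Å. Where C10 passes C1, H10···C6 closes to 2.42 Å in the transition structure.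

The potential approximates ωB97M-V with def2-TZVPD.

A turn about C1-C6 comes with the motion. Now for the energies.

Gas-phase electronic energy is meant, counted from the starting form.

The path from start to end crosses a barrier of 2.3 kcal/mol.

The path was traced from one initial conformer.

The end minus the start is 0.1 kcal/mol, too little to call one the lower.

Only this passage was computed, not the one that brings C9 past C1.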